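One bond has to be made and one has to be broken in `C#[C:2][O:9]/[N:7]=[CH:6]\C>>C#[C:2]/[N+:7]([O-:9])=[CH:6]/C`: N7-C2 forms and O9-C2 breaks. The two sides are isomers. On the left, C2, the inner carbon of the ethynyl group, is attached to O9, O9 to N7, and N7 by a double bond to C6, which carries a methyl group. On the right, C2 is attached to N7 and O9 has N7 as its one neighbour, so the ethynyl group has moved from O9 to the adjacent N7. N7 now has three neighbours and a formal positive charge, and O9 has a formal negative charge. At the saddle point, three of the four labelled atoms form a ring, and a bond that changes only in its computed order, N7-C6, lies outside it.

The saddle point and the minima on both sides were optimised at B3LYP-D3(BJ)/def2-SVP, and every other level named below is a single point on those geometries. How high is the barrier of this shift, and how far does that number differ from one level to the next? What separates the two ends of the path? The level is B3LYP-D3(BJ)/def2-SVP in the gas phase and the energies are given in electronic energy, unless something else is named; a barrier is counted from the minimum at the reactant end of the path.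

The first single point keeps the basis set of the optimisation. Going from B3LYP-D3(BJ)/def2-SVP to B3LYP/def2-SVP//B3LYP-D3(BJ)/def2-SVP, in electronic energy in the gas phase, moves the barrier, counted from the minimum at the reactant end of the path, by 0.1 kcal/mol, which counts as about the same. The next two share a basis set of their own and differ from each other in functional. For the first of them, going from B3LYP-D3(BJ)/def2-SVP to M06-2X/def2-TZVP//B3LYP-D3(BJ)/def2-SVP, in electronic energy in the gas phase, moves the barrier, counted from the minimum at the reactant end of the path, by 0.5 kcal/mol, which counts as about the same. For the second, going from B3LYP-D3(BJ)/def2-SVP to ωB97M-V/def2-TZVP//B3LYP-D3(BJ)/def2-SVP, in electronic energy in the gas phase, moves the barrier, counted from the minimum at the reactant end of the path, by 0.1 kcal/mol, which counts as about the same.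

Now the barriers themselves, in the same order, starting from the level of the optimisation. The migration of the ethynyl group faces a barrier in electronic energy above the minimum at the reactant end of the path at B3LYP-D3(BJ)/def2-SVP in the gas phase that comes to 58.5 kcal/mol. The single point on the same basis set finds a barrier in electronic energy above the minimum at the reactant end of the path at B3LYP/def2-SVP//B3LYP-D3(BJ)/def2-SVP in the gas phase that comes to 58.7 kcal/mol. The first of the pair with the shared basis set finds a barrier in electronic energy above the minimum at the reactant end of the path at M06-2X/def2-TZVP//B3LYP-D3(BJ)/def2-SVP in the gas phase that comes to 59.0 kcal/mol. The second of that pair finds a barrier in electronic energy above the minimum at the reactant end of the path at ωB97M-V/def2-TZVP//B3LYP-D3(BJ)/def2-SVP in the gas phase that comes to 58.6 kcal/mol.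

The two ends of the path come next, in the same order of levels. The optimised pair of minima has a reaction energy of 6.4 kcal/mol in electronic energy between the minima at the two ends of the path at B3LYP-D3(BJ)/def2-SVP in the gas phase. The first single point assigns the step a reaction energy of 7.1 kcal/mol in electronic energy between the minima at the two ends of the path at B3LYP/def2-SVP//B3LYP-D3(BJ)/def2-SVP in the gas phase. The next one assigns it a reaction energy of 8.7 kcal/mol in electronic energy between the minima at the two ends of the path at M06-2X/def2-TZVP//B3LYP-D3(BJ)/def2-SVP in the gas phase. The last one assigns it a reaction energy of 8.7 kcal/mol in electronic energy between the minima at the two ends of the path at ωB97M-V/def2-TZVP//B3LYP-D3(BJ)/def2-SVP in the gas phase.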